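Student: If somebody looks only at the drawn structures of this ring closure, how high a barrier and what kind of transition state do they arrive at, and what does the calculation give?

Tutor: Let us begin with what the forecaster had in hand. It saw the open-chain reactant `C/C(N)=C\CN=C=O`, the bicyclic product `CC1(N)C(=O)N2CC21`, the list of bonds that change, and the method. It saw no energy, no length and no bond order. With labels on the reacting atoms the step is `C/[C:1](N)=[CH:7]\C[N:3]=[C:5]=O>>C[C:1]1(N)[C:5](=O)[N:3]2C[CH:7]21`. Read it slowly. C1 carries a methyl group and an amino group and is doubly bonded to C7. A single methylene group links C7 to N3, the nitrogen of the isocyanate group, and C5 is the carbon of that group. In the step C1-C5 forms and C7-N3 forms. The product therefore holds a four-membered ring with the carbonyl group in it, and a three-membered ring made of N3, C7 and the methylene carbon.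

Now the reasoning. The forecaster reasoned that the amino group on C1 would make C7 the nucleophilic end of the double bond. It thought that the isocyanate carbon would be the electrophilic end of its partner, so that the pairing allowed by the tether should be a mismatched one. The forecaster concluded that the help from the amino group would flow into C7-N3, and it expected that contact to be the closer of the two at the saddle point. The forecaster judged that the small fused rings and the lost conjugation would put the product above the reactant in energy, so the transition state should come late. It argued that the one-carbon tether would keep the two double bonds from aligning, which should push the barrier up further.

Then the computed geometry, where the reacting atoms form a ring of four atoms. The optimised saddle point has C1-C5 measuring 1.71 Å at the transition state. For this carbon-carbon contact, the forecast of 2.15 Å for C1-C5 was 0.44 Å too long. The other closing contact appears with C7-N3 measuring 2.05 Å. The forecast of 1.95 Å for C7-N3 was 0.10 Å too short, which counts as a hit. But the guess that C7-N3 would be the closer contact does not hold: C1-C5 is the shorter of the two.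

Next comes the question of how far the two bonds have come. A convention is needed here: by bond order is meant the Wiberg bond order in the IAO basis, by charge the IAO charge. In these terms C1-C5 has made 71% of its change in bond order at the transition state, while C7-N3 has made 37% of its change in bond order. In the calculation, on average the two forming bonds stand at 54% of their change in bond order. As to the position along the path, the blind forecast that the transition state would be late does not hold: this is a central transition state.

The energy remains, and it too needs its convention: barriers are counted from the minimum at the reactant end of the path; unless something else is named they are given in electronic energy, in the gas phase, at B3LYP-D3(BJ)/def2-SVP. The climb from the open chain to the saddle point comes out as a barrier of 60.8 kcal/mol in electronic energy above the minimum at the reactant end of the path at B3LYP-D3(BJ)/def2-SVP in the gas phase. Regarding that height, the blind forecast of 45.0 kcal/mol for the barrier in electronic energy above the minimum at the reactant end of the path at B3LYP-D3(BJ)/def2-SVP in the gas phase was 15.8 kcal/mol too low.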